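The bonds at stake are named in `O1[C@@H]([C@@H](O)[C@@H](O)[C@@H]1c1c2n[c:8]([Cl:1])nc(SC)c2[nH]n1)CO.C[NH:4]C>>C[NH+:4](C)[c:8]1nc(SC)c2[nH]nc([C@@H]3O[C@H](CO)[C@H]([C@H]3O)O)c2n1.[Cl-:1]`: C8-N4 forms and C8-Cl1 breaks. The change drawn is an attack by a neutral amine at a heteroaryl carbon that carries chlorine. In the substrate C8 stands between two ring nitrogens and bears Cl1. That substrate is built on a six-membered ring fused to a five-membered ring; the six-membered ring also carries a methylthio group, and the five-membered ring carries a further oxygen-containing five-membered ring with three hydroxyl groups. In the dimethylamine N4 bears one hydrogen, and in the product as drawn it keeps that hydrogen and carries a positive charge, beside a chloride ion.

How high is the saddle point between these two sides? In which kind of energy is that height given, and from which zero is it counted? In this discussion, values are gas-phase electronic energy, counted from the separate molecules, save where noted. The neural network potential OrbMol v2 gave both geometries and energies. On that footing this step has a barrier of 17.1 kcal/mol above the separate molecules, in electronic energy. The path was followed from a single initial conformer.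

Free energy comes next, with its low modes. The treatment of low modes after Grimme places the entropy of each vibration between that of a harmonic oscillator and that of a free rotor, and the softer the vibration, the closer to the rotor, while zero-point energy and enthalpy stay harmonic. For the same saddle point the calculation arrives at a barrier of 31.6 kcal/mol above the isolated molecules, in free energy (low modes after Grimme, at 298 K and 1 atm). The barrier measured from the isolated molecules climbs by 14.5 kcal/mol as free energy is used instead of electronic energy.

Now the zero of the count. For two partners it can lie at the isolated molecules or at the minimum that the bound pair forms. Counting from the complex of the two partners instead of the separated molecules adds 7.7 kcal/mol to the electronic barrier. On this second zero this step shows a barrier of 24.8 kcal/mol above the partners' complex, in electronic energy. Its counterpart in free energy is a barrier of 26.7 kcal/mol above the complex of both partners, in free energy.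

And on the product side? The step comes out with a reaction energy that comes to 4.7 kcal/mol from one end of the path to the other, with the products still together as an ion pair (from the complex, not from the separate molecules), in electronic energy. The potential approximates ωB97M-V/def2-TZVPD. The energy of the saddle point was lowered by three tenths of a kcal/mol, a correction fitted to DFT on related steps.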